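`C[C@H:9](c1ncco1)[OH:1].C1CC[C:4](=[O:7])C1`

The question is how high the barrier of this step stands, and how its number depends on the kind of energy and on the starting point of the count. C9 carries a methyl group, an oxazole ring, the hydroxyl oxygen O1 and the hydrogen H9, and O1 carries H1. C4 is the carbonyl carbon of a ring of five carbons, double-bonded to O7. The step as drawn is `C[C@H:9](c1ncco1)[OH:1].C1CC[C:4](=[O:7])C1>>C[C:9](c1ncco1)=[O:1].C1CC[CH:4]([OH:7])C1`. The step drawn here, read from left to right, is an uncatalysed transfer of two hydrogens from an alcohol to a carbonyl group. H9-C9 and O1-H1 break, H9-C4 and H1-O7 form, C9-O1 rises to a double bond and C4-O7 drops to a single bond.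

The forecaster pictured both hydrogens moving at once, H9 as a hydride-like unit and H1 as a proton. The forecaster argued that no metal would organise the two oxygens. It reasoned that the hydride would have to leave a carbon only modestly activated. It expected the oxazole ring to help a little by stabilising the new carbonyl at C9. The forecaster still judged the double transfer to be intrinsically costly. For the reaction energy the forecaster reasoned that one ketone would be made and one consumed. It expected conjugation of the new ketone with the oxazole ring to favour the forward direction. It expected torsional effects in the saturated ring to oppose this. The forecaster concluded that the step should lie close to thermoneutral and slightly uphill.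

Barriers are counted from the separated molecules; unless something else is named they are given in electronic energy, in the gas phase, at ωB97M-V/def2-TZVP//B3LYP-D3(BJ)/def2-SVP. For the step as drawn, the calculation finds a barrier in electronic energy above the separated molecules at ωB97M-V/def2-TZVP//B3LYP-D3(BJ)/def2-SVP in the gas phase that comes to 31.6 kcal/mol. The blind forecast of 34.0 kcal/mol for the barrier in electronic energy above the separated molecules at ωB97M-V/def2-TZVP//B3LYP-D3(BJ)/def2-SVP in the gas phase was 2.4 kcal/mol too high.

Zero-point energy comes next, and the step then has a barrier in electronic energy with zero-point energy above the separated molecules at ωB97M-V/def2-TZVP//B3LYP-D3(BJ)/def2-SVP in the gas phase that comes to 28.8 kcal/mol. Enthalpy brings a barrier in enthalpy above the separated molecules at ωB97M-V/def2-TZVP//B3LYP-D3(BJ)/def2-SVP in the gas phase that comes to 28.2 kcal/mol. The next quantity is the height that fixes the rate of a step, the gap between the saddle point and where the step begins once temperature and entropy enter. The free energy stands as a barrier in free energy (harmonic, 1 atm) above the separated molecules at ωB97M-V/def2-TZVP//B3LYP-D3(BJ)/def2-SVP in the gas phase that comes to 41.3 kcal/mol. A different handling of the low modes yields a barrier in free energy (low modes after Grimme, 1 atm) above the separated molecules at ωB97M-V/def2-TZVP//B3LYP-D3(BJ)/def2-SVP in the gas phase that comes to 42.1 kcal/mol. A change of standard state yields a barrier in free energy (harmonic, 1 M) above the separated molecules at ωB97M-V/def2-TZVP//B3LYP-D3(BJ)/def2-SVP in the gas phase that comes to 39.4 kcal/mol. With both changes in place the step has a barrier in free energy (low modes after Grimme, 1 M) above the separated molecules at ωB97M-V/def2-TZVP//B3LYP-D3(BJ)/def2-SVP in the gas phase that comes to 40.3 kcal/mol.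

All of these barriers count from the separated molecules. The other starting point gives the step a barrier in electronic energy above the complex of the two partners at ωB97M-V/def2-TZVP//B3LYP-D3(BJ)/def2-SVP in the gas phase that comes to 40.7 kcal/mol. The same zero carries a barrier in free energy (harmonic, 1 atm) above the complex of the two partners at ωB97M-V/def2-TZVP//B3LYP-D3(BJ)/def2-SVP in the gas phase that comes to 38.6 kcal/mol. Counted from the complex of the two partners the barrier in electronic energy at B3LYP-D3(BJ)/def2-SVP in the gas phase is 12.5 kcal/mol higher than counted from the separated molecules. Keep basis-set superposition in mind: with a double-zeta basis, partners that sit close use each other's basis functions, so the complex and the saddle point both come out a few kcal/mol too low relative to the separated molecules.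

The step ends with a reaction energy in electronic energy between the separate, relaxed molecules of the two sides at ωB97M-V/def2-TZVP//B3LYP-D3(BJ)/def2-SVP in the gas phase that comes to 5.9 kcal/mol. The blind forecast of 2.0 kcal/mol for the reaction energy in electronic energy between the separate, relaxed molecules of the two sides at ωB97M-V/def2-TZVP//B3LYP-D3(BJ)/def2-SVP in the gas phase was 3.9 kcal/mol too low. The path has a reaction energy in electronic energy between the minima at the two ends of the path at ωB97M-V/def2-TZVP//B3LYP-D3(BJ)/def2-SVP in the gas phase that comes to 8.5 kcal/mol. The same minima show a reaction energy in electronic energy between the minima at the two ends of the path at B3LYP-D3(BJ)/def2-SVP in the gas phase that comes to 6.3 kcal/mol.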